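What does the barrier of the step `CCC[C@:7]1(CC)[CH2:5][C:1](=O)[O:9]1>>CCC[C:7](CC)=[O:9].O=[C:1]=[CH2:5]` mean, and which numbers can stand under that word?

Two bonds have to break, C5-C7 and O9-C1. C5-C1 rises to a double bond, and C7-O9 rises to a double bond. No bond forms between atoms that were apart in the reactant. The reactant `CCC[C@:7]1(CC)[CH2:5][C:1](=O)[O:9]1` holds a ring of four atoms. In that ring C1 is the carbonyl carbon, bonded to C5 and O9, while C7 bears the propyl and ethyl groups and is bonded to C5 and O9. The step drawn here, read from left to right, is a [2+2] cycloreversion of a beta-lactone to a ketene and a carbonyl compound.

This leaves several questions open. How high is the saddle point between these structures? From which minimum is that height taken? What becomes of the number when the geometries stay and the level of theory changes? What does a continuum medium do to it? And where does the path end?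

For the energies that now enter, unless something else is named, an energy here is an electronic energy at ωB97M-V/def2-TZVP on geometries from B3LYP-D3(BJ)/def2-SVP in the gas phase, and a barrier is counted from the reactant at its lowest located minimum. The height of the saddle point comes first. The step has a 55.7 kcal/mol barrier in electronic energy above the reactant at its lowest located minimum at ωB97M-V/def2-TZVP//B3LYP-D3(BJ)/def2-SVP in the gas phase.

One molecule enters the step, so there are no two partners and no complex to choose between. The path nevertheless offers a starting point of its own, the minimum at its reactant end. The same saddle point has a 54.9 kcal/mol barrier in electronic energy above the minimum at the reactant end of the path at ωB97M-V/def2-TZVP//B3LYP-D3(BJ)/def2-SVP in the gas phase.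

Now the level of theory, with the structures left untouched. The barrier in electronic energy above the reactant at its lowest located minimum in the gas phase, always with the saddle point and the minima on both sides as optimised at B3LYP-D3(BJ)/def2-SVP, comes to 51.0 kcal/mol at B3LYP-D3(BJ)/def2-SVP, 57.9 kcal/mol at M06-2X/6-31G(d), 55.0 kcal/mol at M06-2X/def2-TZVP, 54.4 kcal/mol at PBE0-D3(BJ)/def2-TZVP and 55.7 kcal/mol at ωB97M-V/def2-TZVP.

The next thing to ask of each level is its shift against the level of the geometries. Set against B3LYP-D3(BJ)/def2-SVP, M06-2X/6-31G(d)//B3LYP-D3(BJ)/def2-SVP raises the barrier, counted from the reactant at its lowest located minimum, by 6.8 kcal/mol, both in electronic energy in the gas phase. Likewise, set against B3LYP-D3(BJ)/def2-SVP, M06-2X/def2-TZVP//B3LYP-D3(BJ)/def2-SVP raises the barrier, counted from the reactant at its lowest located minimum, by 4.0 kcal/mol, both in electronic energy in the gas phase. The third comparison runs the same way: set against B3LYP-D3(BJ)/def2-SVP, PBE0-D3(BJ)/def2-TZVP//B3LYP-D3(BJ)/def2-SVP raises the barrier, counted from the reactant at its lowest located minimum, by 3.4 kcal/mol, both in electronic energy in the gas phase.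

The medium comes last, with two continuum models for each of two solvents. Going from the gas phase to a conductor-like polarizable continuum model of acetonitrile at B3LYP-D3(BJ)/def2-SVP, in electronic energy, moves the barrier, counted from the reactant at its lowest located minimum, by 0.2 kcal/mol, which counts as about the same, and going from the gas phase to the SMD (solvation model based on density) continuum model of acetonitrile at B3LYP-D3(BJ)/def2-SVP, in electronic energy, moves the barrier, counted from the reactant at its lowest located minimum, by 0.3 kcal/mol, which counts as about the same. The second solvent takes the same pair of models. Going from the gas phase to a conductor-like polarizable continuum model of toluene at B3LYP-D3(BJ)/def2-SVP, in electronic energy, moves the barrier, counted from the reactant at its lowest located minimum, by 0.2 kcal/mol, which counts as about the same, and going from the gas phase to the SMD (solvation model based on density) continuum model of toluene at B3LYP-D3(BJ)/def2-SVP, in electronic energy, moves the barrier, counted from the reactant at its lowest located minimum, by 0.5 kcal/mol, which counts as about the same.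

That leaves the far end of the path, where the ring has opened into the carbonyl compound `CCCC(=O)CC` and the ketene `C=C=O`. The step has a reaction energy of 22.9 kcal/mol in electronic energy between the minima at the two ends of the path at B3LYP-D3(BJ)/def2-SVP in the gas phase. On the same geometries it has a reaction energy of 25.1 kcal/mol in electronic energy between the minima at the two ends of the path at ωB97M-V/def2-TZVP//B3LYP-D3(BJ)/def2-SVP in the gas phase.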